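Study notes, this one for later. Start at the reactant end, with the ring whole: `C[C:8]1(C)[C:6](=O)[O:3][C@H:4]1c1ccc([N+](=O)[O-])cc1`. Go round it atom by atom. C8 is the quaternary carbon, carrying two methyl groups and bonded to C6 and C4. C6 is the carbonyl carbon, with its exocyclic oxygen, and it is bonded to the ring oxygen O3. O3 is bonded to C4, and C4 closes the ring back to C8. So the ring has four atoms. C4 also carries one hydrogen and a benzene ring with a nitro group para to the point of attachment, and it is the one stereocentre drawn.

The whole step as drawn: `C[C:8]1(C)[C:6](=O)[O:3][C@H:4]1c1ccc([N+](=O)[O-])cc1>>C[C:8](C)=[CH:4]c1ccc([N+](=O)[O-])cc1.O=[C:6]=[O:3]`. As drawn, from left to right, this step is a loss of carbon dioxide from a beta-lactone ([2+2] cycloreversion to an alkene). Now read off the two sides. Two ring bonds break, C8-C6 and C4-O3. The fragment made of C6, O3 and the carbonyl oxygen leaves as carbon dioxide, `O=[C:6]=[O:3]`, where O3-C6 rises to a double bond. What stays is the alkene `C[C:8](C)=[CH:4]c1ccc([N+](=O)[O-])cc1`, where C8-C4 rises to a double bond, with the nitrophenyl ring on C4 and both methyl groups on C8. The hydrogen on C4 stays on C4, and no hydrogen moves.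

Conventions for these notes: energies are given in electronic energy at B3LYP-D3(BJ)/def2-SVP in the gas phase, unless something else is named, and a barrier is counted from the minimum at the reactant end of the path. Also, the bond orders are of Wiberg's kind, in the IAO basis.

The two bonds to track are C8-C6 and C4-O3. 2% into the stretch of the path in which the bonds change, the electronic energy at B3LYP-D3(BJ)/def2-SVP in the gas phase stands at 11.3 kcal/mol above the minimum at the reactant end of the path; C8-C6 is 1.52 Å long (bond order 0.91), C4-O3 is 1.66 Å long (0.81).

Where does the transition state lie? The transition state comes at 56% of the stretch of the path in which the bonds change. Judged by how far the bond changes have come, the transition state is central.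

How high does it stand? The calculation gives a barrier in electronic energy above the minimum at the reactant end of the path at B3LYP-D3(BJ)/def2-SVP in the gas phase that comes to 39.2 kcal/mol, and also a barrier in electronic energy above the minimum at the reactant end of the path at ωB97M-V/def2-TZVP//B3LYP-D3(BJ)/def2-SVP in the gas phase that comes to 45.7 kcal/mol.

Now the ring bonds again. Do C4-O3 and C8-C6 change together, or one after the other? Along the path C4-O3 changes before C8-C6.

At what point does each bond reach half of its change? C4-O3 reaches half of its change at 40% of the stretch of the path in which the bonds change, and C8-C6 reaches half of its change at 62% of that stretch. Along the path the bonds change in one stage.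

Back to the same pair, C8-C6 and C4-O3. 76% into the stretch of the path in which the bonds change, the electronic energy at B3LYP-D3(BJ)/def2-SVP in the gas phase stands at 29.0 kcal/mol above the minimum at the reactant end of the path; C8-C6 is 1.97 Å long (bond order 0.25), C4-O3 is 2.30 Å long (0.03).

The point at 76% of that stretch is not the path's end: its energy stands 45.8 kcal/mol above the minimum at the product end of the path. The step has a reaction energy of -16.8 kcal/mol in electronic energy between the minima at the two ends of the path at B3LYP-D3(BJ)/def2-SVP in the gas phase.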